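Exam question: trace the step `[CH2:5]=[S+:8][O-:4].C/[CH:9]=[CH:6]\C(F)(F)F>>C[C@H:9]1[O:4][S:8][CH2:5][C@H:6]1C(F)(F)F` along its reaction path, and state where the transition state lies and how high it stands.

Answer. Two new bonds have to be made, C5-C6 and O4-C9, and in the drawing each joins an end of one reactant to an end of the other. Nothing has to come apart completely: the ring that results holds every atom of both reactants. In the same step C5-S8 drops to a single bond and C6-C9 drops to a single bond.

On the left, C5 is a methylene carbon double bonded to S8, which carries the formal positive charge, and S8 also holds O4, which carries the formal negative charge. S8 is thus the middle atom of the chain C5, S8, O4. In the other reactant C9 bears a methyl group and C6 bears a trifluoromethyl group, and these two groups stand on the same side of the double bond as drawn. On the right, the ring has five members: walking round it, O4 is bonded to S8, S8 to C5, C5 to C6, C6 to C9 and C9 back to O4. The drawing therefore puts the methyl-bearing carbon on oxygen and the trifluoromethyl-bearing carbon on the methylene carbon. No formal charge remains in the drawn product, and C6 and C9 are its two stereocentres.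

The step drawn here, read from left to right, is a 1,3-dipolar cycloaddition of a sulfine (a thiocarbonyl oxide) to an alkene.

What follows is electronic energy at B3LYP-D3(BJ)/def2-SVP in the gas phase wherever nothing else is named, with each barrier counted from the complex of the two partners. Charges are IAO charges and bond orders are Wiberg bond orders in the IAO basis.

Look at the two distances C5-C6 and O4-C9 in the calculation: at 1% of the stretch of the path in which the bonds change the electronic energy at B3LYP-D3(BJ)/def2-SVP in the gas phase is 5.3 kcal/mol above the complex of the two partners, with C5-C6 at 2.77 Å (bond order 0.05), O4-C9 at 2.56 Å (0.06).

Where on this path does the transition state lie? The transition state comes at 43% of the stretch of the path in which the bonds change. Judged by how far the bond changes have come, the transition state is early. The path runs in one stage.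

How high is the barrier at this transition state? The climb comes out as a 14.0 kcal/mol barrier in electronic energy above the complex of the two partners at B3LYP-D3(BJ)/def2-SVP in the gas phase, set beside a 22.1 kcal/mol barrier in electronic energy above the complex of the two partners at ωB97M-V/def2-TZVP//B3LYP-D3(BJ)/def2-SVP in the gas phase.

Back to C5-C6 and O4-C9 along the path: at 49% of the stretch of the path in which the bonds change the electronic energy at B3LYP-D3(BJ)/def2-SVP in the gas phase is 13.4 kcal/mol above the complex of the two partners, with C5-C6 at 2.16 Å (bond order 0.46), O4-C9 at 2.15 Å (0.37).

The point at 49% of that stretch is not the path's end: its energy stands 54.3 kcal/mol above the minimum at the product end of the path. The step as a whole has a reaction energy of -40.9 kcal/mol in electronic energy between the minima at the two ends of the path at B3LYP-D3(BJ)/def2-SVP in the gas phase. Oxidised sulfur needs a larger basis than def2-SVP. This step's reaction energy is better taken from ωB97M-V/def2-TZVP, which on the same geometries gives -34.2 kcal/mol.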